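The forecaster would see two small molecules and ask which end meets which. I write them down before anything else: `C1CC1[C:6]#[N+:8][O-:9].C[C:4]#[C:7]Br>>C[c:4]1[o:9][n:8][c:6](C2CC2)[c:7]1Br`. As drawn, from left to right, this step is a 1,3-dipolar cycloaddition of a nitrile oxide to an alkyne. Partner A is `[O-:9][N+:8]#[C:6]C1CC1`, which bears C6, N8 and O9, and partner B is `C[C:4]#[C:7]Br`, which bears C4 and C7.

My first job is to read the drawing. I keep the atoms straight. C6 carries the cyclopropyl group and is bonded to N8. N8 is bonded to O9. The triple bond of partner B joins C4 and C7. C4 carries the methyl group and C7 carries the bromine. Two bonds form, C6-C7 and O9-C4. The product ring has five atoms: C4, O9, N8, C6 and C7.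

Now I retell the forecaster's reasoning in its own order. The forecaster mistook C6 for the larger and more nucleophilic terminus, though in a nitrile oxide the nucleophilic end, with the larger HOMO coefficient, is the oxygen. It judged that the electronegative O9 would be less inclined to bond early. Still taking C6 for the nucleophilic end, it argued that the inductive pull of the bromine would make C7 the better partner for C6. The forecaster expected C6-C7 to be the shorter forming bond at the transition state and O9-C4 to be noticeably longer.

The barrier came next in its thinking. The forecaster reasoned that bending the linear triple bond would cost energy. It thought that the bromine would do little to activate that bond. The forecaster inferred a figure for the barrier from these two points. It expected an early transition state since the step should be strongly exothermic as the new ring forms.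

That ends what the structures alone can offer. I turn to the calculation and commit to one question at a time. The optimised saddle point carries a single imaginary frequency of 419i cm-1.

I begin with the carbon-carbon contact. The optimised structure has C6-C7 at 2.27 Å at the transition state. The forecast of 2.20 Å for C6-C7 came out 0.07 Å too short, which counts as a hit.

Now the contact between oxygen and carbon. Here the saddle point shows O9-C4 at 2.35 Å. The forecast of 2.60 Å for O9-C4 came out 0.25 Å too long.

I want the finished ring beside these two contacts. It comes with C6-C7 at 1.43 Å at the product end of the path and O9-C4 at 1.34 Å.

Lengths alone leave me short of a measure of progress, so I fix one. By bond order is meant the Wiberg bond order in the IAO basis, by charge the IAO charge, at B3LYP-D3(BJ)/def2-SVP. The saddle point then has C6-C7 with a bond order of 0.24 at the transition state and O9-C4 with a bond order of 0.18. Three other bonds belong here: N8-O9 with a bond order of 1.41, C6-N8 with a bond order of 2.13 and C7-C4 with a bond order of 2.53.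

How far has each forming bond come? C6-C7 has made 20% of its change in bond order, and O9-C4 has made 16% of its change in bond order. C6-C7 and O9-C4 are about equally far along at the transition state. What of the structure as a whole? The two forming bonds have made 18% of their change in bond order on average at the transition state. The blind forecast that the transition state would be early holds: this is an early transition state.

The imaginary mode is my next stop. Of the stretching of the two forming bonds in the imaginary mode, C6-C7 makes up 71%.

What passes between the partners in charge? Partner A has given up 0.04 e of charge at the transition state, and partner B has taken up 0.04 e of charge at the transition state.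

Energy is the last question, and I settle the convention for it here. Energies are given in electronic energy at ωB97M-V/def2-TZVP//B3LYP-D3(BJ)/def2-SVP in the gas phase and a barrier is counted from the separated molecules, unless something else is named. I take the far end of the path to begin with. The step has a reaction energy of -89.1 kcal/mol between the separate, relaxed molecules of the two sides, in electronic energy at ωB97M-V/def2-TZVP//B3LYP-D3(BJ)/def2-SVP in the gas phase.

What does reaching the saddle point cost each partner, and what comes back between them? The 15.1 kcal/mol of electronic energy to distort partner A, the 9.1 kcal/mol of electronic energy to distort partner B and the electronic interaction energy of -13.8 kcal/mol between them add up to the barrier of 10.4 kcal/mol in electronic energy above the separated molecules at B3LYP-D3(BJ)/def2-SVP in the gas phase.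

Does a continuum medium touch the climb? The barrier, counted from the separated molecules, rises by 1.9 kcal/mol on the way from the gas phase into the SMD (solvation model based on density) continuum model of toluene, at B3LYP-D3(BJ)/def2-SVP, in electronic energy. The barrier, counted from the separated molecules, rises by 2.3 kcal/mol on the way from the gas phase into the SMD (solvation model based on density) continuum model of acetonitrile, at B3LYP-D3(BJ)/def2-SVP, in electronic energy.

I stay with the gas phase for the final reckoning and line up the levels. The barrier in electronic energy above the separated molecules in the gas phase, always with the saddle point and the minima on both sides as optimised at B3LYP-D3(BJ)/def2-SVP, comes to 10.4 kcal/mol at B3LYP-D3(BJ)/def2-SVP, 15.7 kcal/mol at B3LYP/6-31G(d), 8.6 kcal/mol at B3LYP-D3(BJ)/6-31G(d), 17.3 kcal/mol at ωB97X-D/def2-TZVP and 14.3 kcal/mol at ωB97M-V/def2-TZVP. The blind forecast of 14.0 kcal/mol for the barrier in electronic energy above the separated molecules at ωB97M-V/def2-TZVP//B3LYP-D3(BJ)/def2-SVP in the gas phase came out 0.3 kcal/mol too low, which counts as a hit.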